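What exactly is drawn? The first molecule, `[CH:4]#[N+:1][O-:5]`, is a chain of three heavy atoms. C4 bears one hydrogen and is joined to N1, and N1 carries O5, with a positive formal charge on N1 and a negative one on O5. The second, `COC(=O)[C:9](Cl)=[CH2:2]`, has the alkene C2-C9. C2 is a bare methylene end, while C9 carries the chlorine and the ester group. The chain has two ends, C4 and O5, and the alkene has two ends, C2 and C9.

What has to be settled next is how these ends can pair. There are two ways, and each closes a ring of five atoms. The path named substituted carbon at oxygen forms C4-C2 and O5-C9, as written in `[CH:4]#[N+:1][O-:5].COC(=O)[C:9](Cl)=[CH2:2]>>COC(=O)[C@:9]1(Cl)[O:5][N:1]=[CH:4][CH2:2]1`, and its product is `COC(=O)[C@@:9]1(Cl)[CH2:2][CH:4]=[N:1][O:5]1`. The path named substituted carbon at carbon forms C4-C9 and O5-C2, as written in `[CH:4]#[N+:1][O-:5].COC(=O)[C:9](Cl)=[CH2:2]>>COC(=O)[C@@:9]1(Cl)[CH:4]=[N:1][O:5][CH2:2]1`, and its product is `COC(=O)[C@@:9]1(Cl)[CH:4]=[N:1][O:5][CH2:2]1`. On both paths C2-C9 drops to a single bond, and N1-C4 drops from a triple to a double bond. The same atoms take part each time, and only the pairing differs.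

What could be guessed from these drawings alone? The forecaster argued that O5 would tolerate the chlorine and the ester on C9 better than C4 would. The forecaster thought that C2 would be the alkene end most receptive to C4 and that C9 would suit the oxygen. It reasoned that both considerations would point the same way. The forecaster expected that the path with O5 on C9 would have the lower barrier, and it guessed the size of the gap.

Any energy needs its convention stated: unless something else is named, an energy here is an electronic energy at ωB97M-V/def2-TZVP on geometries from B3LYP-D3(BJ)/def2-SVP in the gas phase, and a barrier is counted from the separated molecules. On the direction, the blind forecast that the substituted carbon at oxygen path would have the lower barrier holds: the barrier in electronic energy above the separated molecules at ωB97M-V/def2-TZVP//B3LYP-D3(BJ)/def2-SVP in the gas phase on the substituted carbon at carbon path, 15.2 kcal/mol, is higher than that on the substituted carbon at oxygen path, 12.4 kcal/mol. The blind forecast of 3.0 kcal/mol for the gap by which the substituted carbon at oxygen path would lie below the other, both barriers taken in electronic energy above the separated molecules at ωB97M-V/def2-TZVP//B3LYP-D3(BJ)/def2-SVP in the gas phase, came out 0.2 kcal/mol too large, which counts as a hit.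

What does that leave between the two paths? The substituted carbon at oxygen path is favoured over the substituted carbon at carbon path, of the paths computed, and the barrier in electronic energy above the separated molecules at ωB97M-V/def2-TZVP//B3LYP-D3(BJ)/def2-SVP in the gas phase of the substituted carbon at carbon path lies 2.8 kcal/mol above that of the substituted carbon at oxygen path.

A sceptic would look next at the two finished products and ask what the reaction as a whole delivers on each path. Here the calculation brings the reaction energy in electronic energy between the separate, relaxed molecules of the two sides at ωB97M-V/def2-TZVP//B3LYP-D3(BJ)/def2-SVP in the gas phase on the substituted carbon at carbon path, -45.3 kcal/mol, is higher than that on the substituted carbon at oxygen path, -49.2 kcal/mol.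

Now the transition states themselves. At each one the reacting atoms form a ring of five atoms, and in each the ester carbonyl group is s-cis to the reacting C2-C9 double bond. That shared shape says nothing yet about the bonds being made, and the question to ask is how far each forming bond has come. The measure needs defining: the bond orders are of Wiberg's kind, in the IAO basis, at B3LYP-D3(BJ)/def2-SVP.

Take the two new bonds of the path with oxygen at the substituted carbon. There, C4-C2 has made 34% of its change in bond order at the transition state of the substituted carbon at oxygen path, and O5-C9 has made 15% of its change in bond order. At the transition state of the substituted carbon at oxygen path, O5-C9 is less advanced than C4-C2, and on average the two forming bonds stand at 25% of their change in bond order at the transition state of the substituted carbon at oxygen path.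

What of the rival pairing? C4-C9 has made 30% of its change in bond order at the transition state of the substituted carbon at carbon path, and O5-C2 has made 31% of its change in bond order. At the transition state of the substituted carbon at carbon path, O5-C2 and C4-C9 are about equally far along, and on average the two forming bonds stand at 30% of their change in bond order at the transition state of the substituted carbon at carbon path.

Can a single number describe the balance between the two forming bonds on each path? The synchronicity at the transition state of the substituted carbon at oxygen path, 0.62, is smaller than that at the transition state of the substituted carbon at carbon path, 0.98.

And where do these saddle points stand between reactants and products? The transition state is early in both paths.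

One check remains, since every barrier so far came from a single treatment of the energy. What do the two barriers look like at the level that supplied the geometries? The barrier in electronic energy above the separated molecules at B3LYP-D3(BJ)/def2-SVP in the gas phase on the substituted carbon at oxygen path, 7.0 kcal/mol, is lower than that on the substituted carbon at carbon path, 11.2 kcal/mol.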